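Which way round does `[CH2-][N+]#CCC` add across the ring double bond of `CC1=CC1`?

Let us begin with what the two ways have in common, and keep the labels in view, as every step of the argument depends on them. Take `CC[C:5]#[N+:6][CH2-:2]`. C2 is its methylene end and bears the formal negative charge, N6 bears the formal positive charge, and C5 carries the ethyl group. Its partner is `C[C:4]1=[CH:9]C1`, a three-membered ring with a double bond between C4 and C9. C4 carries the methyl group, C9 carries a hydrogen, and the third ring atom is a methylene carbon.

Whichever way the two molecules meet, C2 and C5 each take up one of the two doubly bonded ring carbons, and C4-C9 drops to a single bond. N6 stays between C2 and C5, and the ethyl and methyl groups stay where they are. The products, `CCC1=NC[C@H]2C[C@@]12C` and `CCC1=NC[C@@]2(C)C[C@@H]12`, each hold a five-membered ring fused to a three-membered ring, with a carbon-nitrogen double bond in the five-membered ring.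

The fork lies only in the pairing. Either end of one molecule can go to either carbon of the other, and that leaves exactly two possibilities. On the methyl-bearing carbon at substituted carbon path, C5-C4 and C2-C9 form: `CC[C:5]#[N+:6][CH2-:2].C[C:4]1=[CH:9]C1>>CC[C:5]1=[N:6][CH2:2][C@H:9]2C[C@@:4]12C`. On the methyl-bearing carbon at unsubstituted carbon path, the pairing is crossed, and C5-C9 and C2-C4 form: `CC[C:5]#[N+:6][CH2-:2].C[C:4]1=[CH:9]C1>>CC[C:5]1=[N:6][CH2:2][C@@:4]2(C)C[C@@H:9]12`. Read from the products, C4 sits beside C5 on one path and beside C2 on the other.

Several things are open now. How far has each new bond come at each transition state? How high is each barrier? What reaction energy does each path come to? And how does the charge lie on C4 and C9?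

Start with the bonds, and with the terms we need for them: charges are IAO charges and bond orders are Wiberg bond orders in the IAO basis, at B3LYP-D3(BJ)/def2-SVP. Does one new bond get there ahead of its partner on either path? At the transition state of the methyl-bearing carbon at substituted carbon path, C5-C4 and C2-C9 are about equally far along. Turning to the crossed pairing, at the transition state of the methyl-bearing carbon at unsubstituted carbon path, C5-C9 and C2-C4 are about equally far along. And where on the way from reactants to product does the saddle point sit? The transition state is early in both paths.

That brings us to the heights, and to the convention behind them: the level is ωB97M-V/def2-TZVP//B3LYP-D3(BJ)/def2-SVP in the gas phase and the energies are given in electronic energy, unless something else is named; a barrier is counted from the separated molecules. For our two pairings, the barrier in electronic energy above the separated molecules at ωB97M-V/def2-TZVP//B3LYP-D3(BJ)/def2-SVP in the gas phase on the methyl-bearing carbon at unsubstituted carbon path, 3.9 kcal/mol, and that on the methyl-bearing carbon at substituted carbon path, 3.5 kcal/mol, are about the same. Put as a gap, the barrier in electronic energy above the separated molecules at ωB97M-V/def2-TZVP//B3LYP-D3(BJ)/def2-SVP in the gas phase of the methyl-bearing carbon at substituted carbon path and that of the methyl-bearing carbon at unsubstituted carbon path lie 0.4 kcal/mol apart, which counts as about the same. Does the calculation separate the two? The methyl-bearing carbon at substituted carbon path and the methyl-bearing carbon at unsubstituted carbon path lie too close to name a winner.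

What about the products themselves? The reaction energy in electronic energy between the separate, relaxed molecules of the two sides at ωB97M-V/def2-TZVP//B3LYP-D3(BJ)/def2-SVP in the gas phase on the methyl-bearing carbon at unsubstituted carbon path, -102.7 kcal/mol, and that on the methyl-bearing carbon at substituted carbon path, -102.7 kcal/mol, are about the same.

Now set the two transition states side by side. The two paths are about the same in the mean share of their change in bond order that the two forming bonds have made, the charge on C5, the charge on C2 and the synchronicity, all at the transition state.

That leaves the two ring carbons of the old double bond, and here it helps to recall who meets whom. In one pairing C4 meets C5 and C9 meets C2, and the calculation has a charge of 0.01 e on C4 at the transition state of the methyl-bearing carbon at substituted carbon path, beside a charge of -0.21 e on C9. In the crossed pairing C4 meets C2 and C9 meets C5, and the optimised structure has a charge of -0.02 e on C4 at the transition state of the methyl-bearing carbon at unsubstituted carbon path, beside a charge of -0.18 e on C9.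

For a final look at the barriers, take them with the method that produced the geometries. The barrier in electronic energy above the separated molecules at B3LYP-D3(BJ)/def2-SVP in the gas phase on the methyl-bearing carbon at unsubstituted carbon path, 1.4 kcal/mol, and that on the methyl-bearing carbon at substituted carbon path, 1.0 kcal/mol, are about the same.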